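`C=C/[CH:1]=[N+:7](/C)[CH2-:6].CO[CH:3]=[CH2:9]>>C=C[C@@H:1]1[N:7](C)[CH2:6][C@@H:3](OC)[CH2:9]1`

`C[N+:7](=[CH2:1])[CH2-:6].CO[CH:3]=[CH2:9]>>CO[C@H:3]1[CH2:6][N:7](C)[CH2:1][CH2:9]1`

The two reactions shown share their class: either one, taken from left to right as drawn, is a 1,3-dipolar cycloaddition of an azomethine ylide to an alkene.

In the vinyl member and the hydrogen member alike, the left-hand side holds two molecules: an azomethine ylide and an alkene, the same alkene in each. The ylide has a double bond between C1 and N7, a single bond between N7 and C6, a positive formal charge on N7, a negative formal charge on C6 and a methyl group on N7. The alkene has a double bond between C3 and C9, with a methoxy group on C3 and C9 as its methylene end. The right-hand side of each reaction is one uncharged molecule with a five-membered ring, running C1, C9, C3, C6, N7 and back to C1. Two bonds are new there: C1-C9 and C6-C3. No pair of atoms is parted outright: C1-N7 drops to a single bond, and C9-C3 drops to a single bond. The formal charges on N7 and C6 are gone. The one group changed is the substituent on C1. In the vinyl member C1 carries a vinyl group on each side, on the left-hand side at the carbon end of the double bond to N7, and on the right-hand side on a ring carbon bonded to N7 and C9. In the hydrogen member a hydrogen atom stands in that place, and C1 is a methylene carbon on each side. The changed group thus sits directly on an atom whose bonds change.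

Only the level changes; the reaction energies stay electronic and in the gas phase; right-hand side less left-hand side, taken between the separate, relaxed molecules of the two sides: that is either member's reaction energy; lower means further towards the negative; at 1.0 kcal/mol or less apart, two reaction energies are too close to call; the same structures, those optimised at B3LYP-D3(BJ)/def2-SVP, are used at both levels.

At M06-2X/def2-TZVP the reaction energy of the vinyl member is -59.5 kcal/mol and that of the hydrogen member -66.5 kcal/mol: a difference of 7.0 kcal/mol, and the hydrogen member lies lower.

At ωB97M-V/def2-TZVP the vinyl member shows a reaction energy of -65.0 kcal/mol, the hydrogen member one of -70.2 kcal/mol, so that the hydrogen member lies 5.2 kcal/mol lower.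

The difference, the hydrogen member's reaction energy less the vinyl member's, is what a formal exchange would cost or give: the hydrogen member's reaction forwards together with the vinyl member's backwards.

On going from M06-2X/def2-TZVP to ωB97M-V/def2-TZVP the reaction energy of the vinyl member shifts by -5.5 kcal/mol, the one of the hydrogen member by -3.7 kcal/mol; with its sign, the difference is -7.0 kcal/mol before and -5.2 kcal/mol after the change, 1.8 kcal/mol apart.

From 487 reactions of this class 603 pairs were formed and counted: the median sizes are 4.4 kcal/mol for the shift of a reaction energy and 0.3 kcal/mol for the change of a difference; in eight pairs out of ten the change stays at 0.7 kcal/mol or less; a lower member is named at M06-2X/def2-TZVP in 473 pairs; at ωB97M-V/def2-TZVP that member stays lower in 445, gives way in none, and the call is too close in 28; the pairs counted for the class include this pair.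

Looking ahead to the next pair of this class, estimate the difference at ωB97M-V/def2-TZVP by the one at M06-2X/def2-TZVP; eight times out of ten the two lie within 0.7 kcal/mol; in 445 of the 473 ranked pairs the lower member stays the same; single reaction energies are shifted at least twice as much, 4.4 kcal/mol against 0.3 kcal/mol in the median; what is measured is the change of level, not the error of either level.

This pair's own difference changes by 1.8 kcal/mol between the two settings, outside the rule's 0.7 kcal/mol; the hydrogen member stays the lower member, at M06-2X/def2-TZVP and at ωB97M-V/def2-TZVP.

How often such an estimate holds was counted on some computed cases of the class; for further cases it may hold less often.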